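In `COC(=O)[C:4]#[N+:8][N-:6]C.OC[C:7]#[CH:9]>>COC(=O)[c:4]1[n:8][n:6](C)[cH:9][c:7]1CO`, a methyl ester group sits on C4 and a methyl group on N6, the two ends of the chain C4, N8, N6; on the other partner, a hydroxymethyl group sits on C7 and a hydrogen on C9. As drawn, from left to right, this step is a 1,3-dipolar cycloaddition of a nitrile imine to an alkyne. The nitrile imine is drawn with a triple bond between C4 and N8, a formal positive charge on N8, and a formal negative charge on N6. The alkyne is a primary alcohol whose terminal triple bond is C7-C9. Two bonds form: C4-C7 joins the carbon bearing the ester group to the carbon bearing the hydroxymethyl group, and N6-C9 joins the methylated nitrogen to the terminal alkyne carbon. New in the product is a five-membered ring of three carbons and two nitrogens, in which C4 bears the ester group, N6 the methyl group, C9 its hydrogen and C7 the hydroxymethyl group, and neither nitrogen carries a formal charge. Both barriers are electronic energies in the gas phase, counted from the complex of the two partners, on geometries from B3LYP-D3(BJ)/def2-SVP. -2.8 kcal/mol: by so much this step's barrier moves from B3LYP/def2-SVP, 13.2 kcal/mol, to B3LYP-D3(BJ)/def2-SVP, 10.4 kcal/mol. The median move among 121 steps of its class computed alike is -1.9 kcal/mol; eight of ten moves range from -2.8 kcal/mol to 0.0 kcal/mol: this step lies at the lower edge of that span. The barrier at B3LYP-D3(BJ)/def2-SVP of a next step computed alike is estimated by its barrier at B3LYP/def2-SVP with the class's median added, give or take 1.9 kcal/mol: for eight of ten or more of the counted steps the allowance was enough. Left as it stands, this step's 13.2 kcal/mol at B3LYP/def2-SVP lies 2.8 kcal/mol from its barrier at B3LYP-D3(BJ)/def2-SVP; with the median added the sum reads 11.3 kcal/mol and misses by 0.9 kcal/mol: within the allowance. The 121 steps counted include this step.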